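`CCC/[C:9]([CH2:5]CC)=[O+:1]/[O-:2]`

Two propyl groups sit on the carbonyl carbon C9 of this carbonyl oxide, which is drawn with a double bond from C9 to O1, a formal plus charge on O1 and a formal minus charge on the end oxygen O2. The reaction as drawn is `CCC/[C:9]([CH2:5]CC)=[O+:1]/[O-:2]>>CCC/[C:9](=[CH:5]\CC)[O:1][OH:2]`. As drawn, from left to right, this step is a 1,4-shift of a hydrogen from the syn alkyl group of a carbonyl oxide to its end oxygen. The hydrogen in question is H5, on C5, the methylene carbon of one propyl group and the atom joined directly to C9. Besides H5, C5 carries one further hydrogen and an ethyl group. H5-C5 breaks and H5-O2 forms. C5-C9 rises to a double bond and C9-O1 drops to a single bond. The product is an uncharged hydroperoxide: O2 now bears the former H5, C9 bears O1 and the second propyl group, and C5 bears its ethyl group and one hydrogen. In this class one molecule passes through the saddle point; its barriers here are measured from the reactant at its lowest located minimum, at B3LYP-D3(BJ)/def2-SVP, gas phase, on that level's own geometries and harmonic frequencies. The zero-point energy is the vibrational energy left at absolute zero; the saddle point's share less the starting point's is added to the electronic barrier. -2.9 kcal/mol: that is the correction of this step, whose barrier is 15.8 kcal/mol in electronic energy and 12.9 kcal/mol with zero-point energy. Four in five of 52 counted steps of the class show a correction from -3.1 kcal/mol to -2.4 kcal/mol, median -2.7 kcal/mol; this step's correction lies inside that range. On a further step of the class take 2.7 kcal/mol off the electronic barrier and keep a margin of 0.4 kcal/mol: that held in at least four of five counted steps. Here: 15.8 kcal/mol less 2.7 kcal/mol leaves 13.1 kcal/mol, against 12.9 kcal/mol computed: 0.2 kcal/mol apart, inside the margin.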